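Which bonds have to be made and broken in `CC(=O)[C:6]#[N+:9][S-:1].C1CC[C:2](=[O:7])C1>>CC(=O)[C:6]1=[N:9][S:1][O:7][C:2]12CCCC2`?

As drawn, from left to right, this step is a 1,3-dipolar cycloaddition of a nitrile sulfide to a carbonyl group. This way round is one of two ways in which these two partners could add; calculation alone does not settle which way such partners take in an experiment.

C6-C2 and S1-O7 are the two bonds to make, and the drawing shows no bond that is lost entirely. What changes besides is bond order: C6-N9, a triple bond on the left, is a double bond on the right, and C2-O7 drops to a single bond. Now take the molecules one at a time. The nitrile sulfide is a short chain: an acetyl group on C6, then N9 with the formal positive charge, then S1 with the formal negative charge. Its partner is cyclopentanone, a five-membered carbon ring in which C2 is the carbonyl carbon and O7 its oxygen. Neither C6 nor C2 bears a hydrogen. The product side is one neutral molecule with no formal charges. Its new five-membered ring runs through C6, N9, S1, O7 and C2. C2 is the spiro atom, shared between this ring and the carbon ring of the ketone, and it holds two methylene carbons beside O7 and C6. C6 holds the acetyl group and the new bond to C2.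

The comparison is of electronic energies in the gas phase; one set of geometries, optimised at B3LYP-D3(BJ)/def2-SVP, serves both levels; reaction energies are differences between the separate, relaxed molecules of the two sides. This step's reaction energy reads -18.3 kcal/mol at B3LYP-D3(BJ)/def2-SVP and -29.9 kcal/mol at ωB97M-V/def2-TZVP; the shift is -11.6 kcal/mol. Among the 63 steps counted for this class, shifts run from -10.0 kcal/mol to -6.9 kcal/mol in eight cases of ten, with a median of -8.3 kcal/mol; this step, not one of those counted, lies under that span. Given a further step of the class, the class's rule gives its reaction energy at ωB97M-V/def2-TZVP as the one at B3LYP-D3(BJ)/def2-SVP less 8.3 kcal/mol, give or take 1.7 kcal/mol (how far the span above reaches from its median); the margin is on the shift between the two levels alone, not on how accurate either level is. For this step the rule yields -18.3 kcal/mol less 8.3 kcal/mol, that is -26.6 kcal/mol, where ωB97M-V/def2-TZVP gives -29.9 kcal/mol, a gap of 3.3 kcal/mol, outside the margin.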